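What sits on the reacting atoms, before anything moves? The step as drawn is `C[C:7]([CH3:4])=[CH:8]/[C:6](C)=[N:1]/c1cc(F)cc(F)c1>>C[C:7](=[CH2:4])/[CH:8]=[C:6](/C)[NH:1]c1cc(F)cc(F)c1`. N1 carries a difluorophenyl ring and is joined by a double bond to C6, which bears a methyl group. C8 carries one hydrogen and links C6 to C7. C7 bears two methyl groups, and one of them is C4, the carbon that holds H4.

The step drawn here, read from left to right, is a [1,5] sigmatropic shift of hydrogen from a methyl group, cis to the imine carbon and facing the lone pair of nitrogen, to the nitrogen of a 1-azadiene, giving a dienamine.

What must change? The H4-N1 bond forms and the H4-C4 bond breaks. Along the chain, C4-C7 rises to a double bond and C8-C6 rises to a double bond, while C7-C8 drops to a single bond and C6-N1 drops to a single bond.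

What should that cost? The forecaster reasoned that the hydrogen had to bridge two atoms across a long, bent array. It judged that the forming bond would repay the breaking bond only in part. The forecaster thought that nitrogen as the acceptor would help a little, since the imine pi bond would shift electron density toward it. It expected a barrier somewhat below that of an all-carbon chain.

And the far end of the step? The forecaster reasoned that the reactant would give up a strong carbon-nitrogen double bond and a methyl carbon-hydrogen bond. It reasoned that the product would gain a carbon-carbon double bond, a nitrogen-hydrogen bond and extended conjugation. It expected the product to lie above the reactant because the imine pi bond was strong.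

How high is the saddle point, then? For every figure here, energies are given in electronic energy at ωB97M-V/def2-TZVP//B3LYP-D3(BJ)/def2-SVP in the gas phase and a barrier is counted from the reactant at its lowest located minimum, unless something else is named. The bare electronic climb is a barrier that comes to 29.3 kcal/mol in electronic energy above the reactant at its lowest located minimum at ωB97M-V/def2-TZVP//B3LYP-D3(BJ)/def2-SVP in the gas phase. The blind forecast of 33.0 kcal/mol for the barrier in electronic energy above the reactant at its lowest located minimum at ωB97M-V/def2-TZVP//B3LYP-D3(BJ)/def2-SVP in the gas phase turned out 3.7 kcal/mol too high.

Is that the number to quote? What does zero-point motion do to it? With zero-point energy counted, the calculation has a barrier that comes to 26.6 kcal/mol in electronic energy with zero-point energy above the reactant at its lowest located minimum at ωB97M-V/def2-TZVP//B3LYP-D3(BJ)/def2-SVP in the gas phase. Enthalpy brings a barrier that comes to 26.0 kcal/mol in enthalpy above the reactant at its lowest located minimum at ωB97M-V/def2-TZVP//B3LYP-D3(BJ)/def2-SVP in the gas phase. Which free energy, though? The harmonic form brings a barrier that comes to 28.0 kcal/mol in free energy (harmonic, 1 atm) above the reactant at its lowest located minimum at ωB97M-V/def2-TZVP//B3LYP-D3(BJ)/def2-SVP in the gas phase. Treating the low modes after Grimme brings a barrier that comes to 27.4 kcal/mol in free energy (low modes after Grimme, 1 atm) above the reactant at its lowest located minimum at ωB97M-V/def2-TZVP//B3LYP-D3(BJ)/def2-SVP in the gas phase.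

A standard state for dissolved species is the reference concentration at which a free energy is quoted, in place of a reference pressure. Referred to that state, the harmonic form shows a barrier that comes to 28.0 kcal/mol in free energy (harmonic, 1 M) above the reactant at its lowest located minimum at ωB97M-V/def2-TZVP//B3LYP-D3(BJ)/def2-SVP in the gas phase. The low-mode form shows a barrier that comes to 27.4 kcal/mol in free energy (low modes after Grimme, 1 M) above the reactant at its lowest located minimum at ωB97M-V/def2-TZVP//B3LYP-D3(BJ)/def2-SVP in the gas phase.

Where does the step lead? The step closes with a reaction energy that comes to 3.6 kcal/mol in electronic energy between the minima at the two ends of the path at B3LYP-D3(BJ)/def2-SVP in the gas phase. Next stands a reaction energy that comes to 5.1 kcal/mol in electronic energy between the minima at the two ends of the path at ωB97M-V/def2-TZVP//B3LYP-D3(BJ)/def2-SVP in the gas phase. The calculation also holds a reaction energy that comes to 5.1 kcal/mol in electronic energy between the reactant and the product, each at its lowest located minimum at ωB97M-V/def2-TZVP//B3LYP-D3(BJ)/def2-SVP in the gas phase. The blind forecast of 3.0 kcal/mol for the reaction energy in electronic energy between the reactant and the product, each at its lowest located minimum at ωB97M-V/def2-TZVP//B3LYP-D3(BJ)/def2-SVP in the gas phase turned out 2.1 kcal/mol too low.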